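In `C[C:7]#[N+:4][CH2-:5].C/[N:8]=[CH:1]/CCC#N>>C[C:7]1=[N:4][CH2:5][N:8](C)[C@H:1]1CCC#N`, the bonds to be made are C7-C1 and C5-N8, and C1-N8 drops to a single bond. The two partners are the nitrile ylide `[CH2-][N+]#CC` and the imine `C/N=C/CCC#N`, and the product is `CC1=NCN(C)[C@H]1CCC#N`. The step drawn here, read from left to right, is a 1,3-dipolar cycloaddition of a nitrile ylide to an imine.

Start with the ylide. Its chain of heavy atoms runs from a methyl group through C7 and N4 to C5. C7 carries that methyl group and is drawn with a triple bond to N4. N4 bears the formal positive charge and has no substituent beyond its two neighbours, C7 and C5. C5 is a methylene end with two hydrogens, and it bears the formal negative charge. The ylide thus offers two carbon termini with N4 between them, one carrying a methyl group and the other hydrogens alone.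

In the imine, the double bond joins C1 to N8. N8 carries a methyl group and, as drawn, no hydrogen. C1 carries one hydrogen and a chain of two methylene groups that ends in a cyano group. Those two methylene groups separate the cyano group from C1, and it is drawn unchanged on both sides of the arrow.

The new bonds pair the atoms in one way. C7-C1 joins the methyl-bearing carbon of the ylide to the chain-bearing carbon of the imine. C5-N8 joins the methylene end of the ylide to the methyl-bearing nitrogen of the imine.

The product holds a five-membered ring of three carbons and two nitrogens, and it carries no formal charges. Going round it from C7, one meets N4, C5, N8 and C1, and then C7 again. The one double bond of the ring sits on the carbon that bears the methyl group and runs to the ring nitrogen that carries no substituent. C5 remains a methylene group, now between the two nitrogens. N8 keeps its methyl group. C1 keeps its hydrogen and its chain, and it is a stereocentre, drawn with one configuration.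

How far a bond has come means the share that it has made of its change in Wiberg bond order between the path's two ends; energies are electronic, at B3LYP-D3(BJ)/def2-SVP, in the gas phase, counted from the complex of the two partners. 10.6 kcal/mol up to the saddle point, -54.8 kcal/mol from end to end of the path. At the saddle point C7-C1 measures 2.30 Å (bond order 0.28) and C5-N8 measures 2.41 Å (bond order 0.22). At the saddle point the two forming bonds have come 25% of their way on the mean; its class, 31 steps computed alike, has a median of 26%, with eight of ten from 25% to 27%: this step lies at the lower edge of that span, within a point of its end. These steps split at their median reaction energy, -57.1 kcal/mol: the more downhill half has its saddle points at a median of 26%, the other half at 27%: within a point of each other: in this class the two halves do not part; this step is of the less downhill half. Over 154 classes computed alike the classes' saddle points lie at a median of 26% in the most downhill third of the classes, by their median reaction energies (-108.0 kcal/mol to -35.0 kcal/mol), of 39% in the middle third and of 51% in the third at the uphill end (-10.0 kcal/mol to +38.3 kcal/mol); this step's class, at -57.1 kcal/mol, stands in the first third; for related steps textbooks know this direction, the more downhill the earlier the saddle point, as the Hammond postulate. Within one point of the median of this step's class: there lie eight of ten or more of its steps, and so much a next step of the class has to allow for. On the same geometries the more reliable ωB97M-V/def2-TZVP gives this step a reaction energy of -62.3 kcal/mol. At ωB97M-V/def2-TZVP the median reaction energy for this step's class would be about -64 kcal/mol in place of -57.1 kcal/mol.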